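Here is the step I have to work through: `COc1c[c:9]([cH:2][cH:7]c1-c1nnc(-c2ccc(C(=O)N/N=C/c3ccc(c(c3)O)OC)cc2)o1)OC.F[C:8](F)F>>n1c(oc(C2[CH:7][C@@H:2]([C:8](F)(F)F)[C:9](=CC=2OC)OC)n1)-c1ccc(cc1)C(=O)N/N=C/c1cc(O)c(OC)cc1`.

The forecaster thought at once of an electrophilic radical attacking a ring carbon. What happens here is an addition of a small carbon radical to a carbon of a six-membered aromatic ring.

I read the drawing before anything else. C2 bears a hydrogen and sits in the ring between C7 and C9. C9 bears a methoxy group. C8 is the carbon of the trifluoromethyl radical. One bond forms, C2-C8, and no bond breaks as drawn. In the product, C2 carries the trifluoromethyl group and its hydrogen, and C2-C7 and C9-C2 are drawn as single bonds. That is my reading, and I commit to it.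

Now the forecast. The forecaster reasoned that the attacked ring carries two methoxy groups as donors. It argued that the unpaired electron in the adduct would spread over C7, C9 and the carbon para to C2. Both methoxy groups should then stabilize the radical. The forecaster judged the polar match good, since the electron-poor radical should gain charge from the ring. The forecaster thought the oxadiazole substituent would matter little, since it stands meta to C2. The forecaster reasoned from addition to plain benzene as its reference. With two donors, the barrier should be lower than for benzene. The forecaster expected a positive barrier all the same. An exothermic step with a barrier like that should have an early transition state. The forecaster expected the forming bond to be long there.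

I turn to the calculation. For the energies, barriers start from the isolated molecules, as gas-phase electronic energy. Energies and structures stem from OrbMol v2, which is a neural network potential.

I want the height of the step. The calculation finds a barrier of 2.7 kcal/mol. The blind guess of 2.0 kcal/mol for the barrier proved 0.7 kcal/mol too low. One initial conformer underlies the barrier.

Now the two sides of the step. Between them stands a -22.4 kcal/mol reaction energy between the isolated, relaxed molecules of the two sides.

The ring bonds at C2 come next. I read C2-C7 measuring 1.38 Å at the reactant end of the path and C9-C2 measuring 1.39 Å in the path's first minimum. Then come C2-C7 measuring 1.40 Å in the transition structure and C9-C2 measuring 1.42 Å at the transition state. Then come C2-C7 measuring 1.50 Å in the path's last minimum and C9-C2 measuring 1.50 Å in the path's last minimum.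

One question remains, the new bond. The optimised structures give C2-C8 of length 1.54 Å at the product end of the path. Beside that stands C2-C8 measuring 2.19 Å at the saddle point. The forecast of 2.35 Å for C2-C8 lay 0.16 Å too long. The potential mimics ωB97M-V/def2-TZVPD. One shift fitted to DFT on like steps raised the energy of the separated reactants by four tenths of a kcal/mol.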